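`FC(F)(F)[C:3]#[N+:4][CH-:1][C:6]1=[C:7]([CH3:9])CCC1>>FC(F)(F)/[CH:3]=[N:4]/[CH:1]=[C:6]1/CCC[C:7]1=[CH2:9]`

`CCC[C:3]#[N+:4][CH-:1][C:6]1=[C:7]([CH3:9])CCC1>>CCC/[CH:3]=[N:4]/[CH:1]=[C:6]1/CCC[C:7]1=[CH2:9]`

Each of the two reactions drawn here, read from left to right, is a [1,6] shift of hydrogen from a methyl group, cis to the dipole on the far carbon of the vinyl group, to the nitrile carbon of a C-vinyl nitrile ylide, giving a 2-azatriene.

One change between the two structures: the group on C3, trifluoromethyl in the trifluoromethyl member and propyl in the propyl member. Every other atom of the two drawings is the same. Each reactant is a chain hung on a ring. C3 is triple-bonded to N4, which carries the formal plus charge; N4 is bonded to C1, which bears one hydrogen and the formal minus charge; C1 is bonded to C6. C6 and C7 are the doubly bonded carbons of the ring, and C7 carries the methyl carbon C9, which holds H9. The ring is a five-membered carbocycle, completed by three methylene groups.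

In both members H9-C9 breaks and H9-C3 forms. Along the carbon frame, C7-C6 drops to a single bond, and C9-C7 and C6-C1 each rise to a double bond. The varied group is bonded directly to C3, an atom that gains a bond, at the opposite end of the chain from C9. The products are neutral: C3 now carries the former H9 and is doubly bonded to N4, and the ring bears exocyclic double bonds to C1 at C6 and to C9 at C7.

One set of geometries, from the gas phase, serves both media; either member's barrier starts from the reactant at its lowest located minimum; at 1.0 kcal/mol or less a gap counts as too close to call; the kind of energy and the level stay the same throughout: electronic energy, at B3LYP-D3(BJ)/def2-SVP.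

In the gas phase the calculation gives 15.5 kcal/mol for the trifluoromethyl member and 14.1 kcal/mol for the propyl member, a gap of 1.4 kcal/mol with the propyl member as the lower.

The trifluoromethyl member's barrier stands at 16.4 kcal/mol and the propyl member's at 14.7 kcal/mol in a conductor-like polarizable continuum model of toluene: the two lie 1.7 kcal/mol apart, and the propyl member has the lower barrier.

Going from the gas phase to the conductor-like model of toluene, the barrier of the trifluoromethyl member moves by +0.9 kcal/mol, that of the propyl member by +0.6 kcal/mol; the propyl member's barrier less the trifluoromethyl member's makes a gap of -1.4 kcal/mol before the change and of -1.7 kcal/mol after, a move of 0.3 kcal/mol.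

Across 123 counted pairs of 113 reactions in this class, barriers move by 0.6 kcal/mol in the median, gaps by 0.1 kcal/mol, each taken without its sign; in eight of ten pairs the gap moves by 0.3 kcal/mol at most; of the 40 pairs whose gap is called in the gas phase, the order in the conductor-like model of toluene is the same in 35, the reverse in none and too close to call in 5; this pair is one of those counted.

Where a further pair of the class comes in, the gap in the conductor-like model of toluene is estimated as the gap in the gas phase, plus or minus 0.3 kcal/mol in eight cases of ten; a single barrier is another matter: its median move, 0.6 kcal/mol, is at least twice the gap's, 0.1 kcal/mol; these numbers are on the change of medium alone, not on how true the continuum model is.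

The gap of this pair moves by 0.3 kcal/mol, which lies within the 0.3 kcal/mol that covers eight cases of ten; the order of the two holds, with the propyl member the lower in the gas phase as in the conductor-like model of toluene.

How often such an estimate holds was counted on some computed cases of the class; for further cases it may hold less often.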